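`[H]/[N:8]=[C:1](C)\[C:4](O)=[NH+:3]/[CH2-:2]`

Notes to self on a ring closure. Bond bookkeeping: C2-N8 forms, and that is the only new bond as drawn. Nothing breaks outright. Around it the drawn multiple bonds shift: C4-N3 drops to a single bond, N8-C1 drops to a single bond, and C4-C1 rises to a double bond.

The reactant is `[H]/[N:8]=[C:1](C)\[C:4](O)=[NH+:3]/[CH2-:2]`. Reading it atom by atom: C2 is a terminal methylene carbon carrying a formal negative charge, attached to N3, which carries a formal positive charge and a hydrogen. N3 is doubly bonded to C4, and C4 bears the hydroxyl group. C4 is singly bonded to C1, which bears the methyl group and is doubly bonded to N8, an imine nitrogen with one hydrogen. The chain therefore runs C2, N3, C4, C1, N8, with the two ends unconnected.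

The product is `C[C:1]1=[C:4](O)[NH:3][CH2:2][NH:8]1`. Here the ends of the chain are joined, so the molecule is a ring of five atoms with the formal charges gone. The one double bond left in the drawing lies between the methyl-bearing and the hydroxyl-bearing carbon, both nitrogens carry a hydrogen, and the methylene carbon lies between them. At the transition state the reacting atoms form a ring of five atoms too.

Questions to carry along the path. How many stages does the closure have? Where on the path does the transition state lie? How high is the climb? How long is the new bond at the points I look at, and what is its bond order there?

Conventions, so I do not trip over them later: bond orders are Wiberg bond orders in the IAO basis. For the energies, barriers are counted from the minimum at the reactant end of the path; unless something else is named they are given in electronic energy, in the gas phase, at B3LYP-D3(BJ)/def2-SVP.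

On the number of stages, the path has a single stage.

Starting at the reactant end, the thing to look at is the gap between the methylene carbon and the imine nitrogen. In the calculation, at 1% of the stretch of the path in which the bonds change the electronic energy at B3LYP-D3(BJ)/def2-SVP in the gas phase is 8.3 kcal/mol above the minimum at the reactant end of the path, with C2-N8 at 2.77 Å (bond order 0.20).

Next, the top of the profile and its place on the path. Computed, the transition state comes at 39% of the stretch of the path in which the bonds change. As a verdict on that position, judged by how far the bond changes have come, the transition state is early. The climb to it comes out as a 16.7 kcal/mol barrier in electronic energy above the minimum at the reactant end of the path at B3LYP-D3(BJ)/def2-SVP in the gas phase. On the same geometries, the second level of theory gives a 14.7 kcal/mol barrier in electronic energy above the minimum at the reactant end of the path at ωB97M-V/def2-TZVP//B3LYP-D3(BJ)/def2-SVP in the gas phase.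

How far along the path does the new bond get to the midpoint of its own change? For this, C2-N8 reaches half of its change at 50% of the stretch of the path in which the bonds change.

Last stop is the product end, where the same pair of atoms is worth checking again along with the energy: at 98% of the stretch of the path in which the bonds change the electronic energy at B3LYP-D3(BJ)/def2-SVP in the gas phase is 18.7 kcal/mol below the minimum at the reactant end of the path, with C2-N8 at 1.53 Å (bond order 0.97).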